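Read the drawn reaction, `COC(=O)[N-:3][N+:4](C)=[CH2:7].C/[CH:5]=[CH:1]/[N+](=O)[O-]>>COC(=O)[N:3]1[N:4](C)[CH2:7][C@@H:1]([N+](=O)[O-])[C@@H:5]1C`, for the groups on or beside its reacting atoms. In the azomethine imine, N3 carries a formal negative charge and a methoxycarbonyl group; its neighbour N4 carries a formal positive charge and a methyl group, and N4 is double-bonded to C7, a methylene carbon. In the alkene, C1 bears the nitro group and C5 bears a methyl group.

The step drawn here, read from left to right, is a 1,3-dipolar cycloaddition of an azomethine imine to an alkene.

C7-C1 forms and N3-C5 forms, which joins the methylene carbon to the nitro-bearing carbon and the ester-bearing nitrogen to the methyl-bearing carbon. C7-N4 drops to a single bond, and C1-C5 drops to a single bond. The bond between the two nitrogens stands on both sides of the arrow, so the new ring is built around it. The drawn product is a five-membered ring with the two nitrogen atoms side by side. Each substituent stays where it was: the ester on N3, the methyl group on N4, the nitro group on C1 and the methyl group on C5. The formal charges on N3 and N4 are gone in the product, and C1 and C5 are stereocentres there. The transition state treated here has the endo shape, with the nitro group as reference.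

Unless the sentence names something else, read every energy as electronic energy at B3LYP-D3(BJ)/def2-SVP in the gas phase and every barrier as measured from the complex of the two partners. Throughout, the bond orders are of Wiberg's kind, in the IAO basis.

The distances to read are those of C7-C1 and N3-C5. 26% of the way along the stretch of the path in which the bonds change, the electronic energy at B3LYP-D3(BJ)/def2-SVP in the gas phase lies 3.7 kcal/mol above the complex of the two partners; C7-C1 measures 2.59 Å (bond order 0.12), N3-C5 measures 2.25 Å (0.22).

Where does the transition state lie? The transition state lies at 44% of the stretch of the path in which the bonds change. How high is that saddle point? The saddle point carries a 5.0 kcal/mol barrier above the complex of the two partners, in electronic energy at B3LYP-D3(BJ)/def2-SVP in the gas phase. Beside it stands a 7.6 kcal/mol barrier above the complex of the two partners, in electronic energy at ωB97M-V/def2-TZVP//B3LYP-D3(BJ)/def2-SVP in the gas phase.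

Is this transition state early or late? Early or late is judged here by the bond orders: on average the two forming bonds have come 31% of their way at the transition state (early under 40%, late over 60%), which makes it early; the place on the way, in per cent of the stretch, is a second measure. The path runs in one stage.

Past the saddle point, the bonds to read remain C7-C1 and N3-C5. 77% of the way along the stretch of the path in which the bonds change, the electronic energy at B3LYP-D3(BJ)/def2-SVP in the gas phase lies 8.8 kcal/mol below the complex of the two partners; C7-C1 measures 1.93 Å (bond order 0.68), N3-C5 measures 1.73 Å (0.77).

From the point at 77% of that stretch the energy has 26.2 kcal/mol yet to fall to the minimum at the product end of the path. The step has a reaction energy that comes to -35.0 kcal/mol between the minima at the two ends of the path, in electronic energy at B3LYP-D3(BJ)/def2-SVP in the gas phase.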